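Every bond stays in place on both sides of this step, and the whole aromatic end sits out: `Cc1nc2c(F)cc(-c3nc(Nc4ccc5c(n4)CCN([CH2:7][CH:4]4[CH2:5][CH2:6][N:3]([CH2:2]C)[CH2:1][CH2:8]4)C5)ncc3F)cc2n1C(C)C`. OrbMol v2 (a neural network potential) provided both energies and geometries. Start at the aromatic end, with a benzimidazole carrying a fluorine, a methyl and an isopropyl group. It is joined to a fluoropyrimidine, and an amino link leads from there to a pyridine fused to a saturated nitrogen ring. The nitrogen of that saturated ring carries the methylene C7, and C7 is bonded to C4 of a piperidine at the far end of the molecule. The step is a piperidine ring passing out of its chair. Walk round it and you meet N3, C1, C8, C4, C5 and C6, and the chain C6-C5-C4-C8-C1-N3 is the part that folds. An ethyl group hangs on N3 through C2, which puts the ethyl and C7 on opposite ring atoms. The drawing leaves several things open. Where do C7 and C2 sit at the start? What shape does the ring take when it leaves the chair? Does N3 change its geometry along the way? How puckered is the ring at the top of the path? What does the trip cost, and what does the return cost? C7 on C4 is equatorial and C2 on N3 is equatorial in the starting chair. The two minima are a chair and a twist-boat. The total of the bond angles around N3 moves from about 335° through 342° in the transition structure to about 335°. At the saddle point the total pucker of the ring comes to 0.58 Å; it is 0.57 Å in the chair and 0.77 Å in the twist-boat. The potential was trained to match ωB97M-V in def2-TZVPD. Now for the energies along that path. Gas-phase electronic energy is meant, measured from the starting form. The ring passes through a saddle point 12.6 kcal/mol above the start. The path was traced from a single starting conformer. The second minimum sits 7.4 kcal/mol above the first. The twist-boat faces a barrier of 5.2 kcal/mol for the way back. Other ways out of this chair, and the other chair, were not computed.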